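Look at the two reactions as drawn, beginning with the dimethylcarbamoyl case: `CN(C)C(=O)[CH:6]=[N+:5]=[N-:7].FC(F)C[C:1]#[CH:8]>>CN(C)C(=O)[C@@H:6]1[N:5]=[N:7][CH:8]=[C:1]1CC(F)F`. Now put the phenyl case beside it: `c1ccc([CH:6]=[N+:5]=[N-:7])cc1.FC(F)C[C:1]#[CH:8]>>FC(F)C[C:1]1=[CH:8][N:7]=[N:5][C@H:6]1c1ccccc1`. Which groups sit on the reacting atoms? C6 carries a hydrogen in both reactions, and its other group is the dimethylcarbamoyl group in one and the phenyl group in the other. C6 is bonded to N5, and N5 to N7. The second molecule, `[CH:8]#[C:1]CC(F)F`, is common to both reactions. It has a difluoroethyl group on C1 and a hydrogen on C8. You can see, then, that the one change stands directly on an atom that gains a bond.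

What has to happen? Two bonds form, C6-C1 and N7-C8, and a ring of five atoms closes. C6-N5 drops to a single bond. In the ring as drawn, C1 and C8 share a double bond, and C6 holds its group and its hydrogen.

Now put your questions to the pair. What does the change on C6 do to the barrier? What happens at C6-C1, the new bond on that very atom? Does N7-C8, at the other end of the ring, respond as well? And where does the charge on the carbon atoms go?

For all the energies that come next, the level is ωB97M-V/def2-TZVP//B3LYP-D3(BJ)/def2-SVP in the gas phase, the energies are given in electronic energy and a barrier is counted from the separated molecules, unless something else is named. How high are the two barriers? Going from the phenyl member to the dimethylcarbamoyl member raises the barrier in electronic energy above the separated molecules at ωB97M-V/def2-TZVP//B3LYP-D3(BJ)/def2-SVP in the gas phase by 6.0 kcal/mol, from 15.0 kcal/mol to 21.0 kcal/mol.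

Let us go to the transition states, and for what you will read there, charges are IAO charges and bond orders are Wiberg bond orders in the IAO basis, at B3LYP-D3(BJ)/def2-SVP. Where do they stand on the path? The transition state is early in both members. Take C6-C1, the bond on the atom that carries the change, and hold it against N7-C8. What do you find for the phenyl group on C6? C6-C1 and N7-C8 are about equally far along at the transition state of the phenyl member. And for the dimethylcarbamoyl group? At the transition state of the dimethylcarbamoyl member, C6-C1 and N7-C8 are about equally far along. How do the members compare here? The two members are about the same in the share of its change in bond order that C6-C1 has made, the share of its change in bond order that N7-C8 has made, the charge on N7 and the charge on C8, all at the transition state.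

Turn now to the two carbon atoms of C6-C1. What sits on C6? The charge on C6 at the transition state of the phenyl member, -0.13 e, is more positive than that at the transition state of the dimethylcarbamoyl member, -0.18 e. And on C1? The phenyl member shows -0.07 e on C1 at the transition state of the phenyl member, and the dimethylcarbamoyl member shows -0.05 e on C1 at the transition state of the dimethylcarbamoyl member.

Where does the step end? The reaction energy in electronic energy between the separate, relaxed molecules of the two sides at ωB97M-V/def2-TZVP//B3LYP-D3(BJ)/def2-SVP in the gas phase for the phenyl member, -54.0 kcal/mol, is lower than that for the dimethylcarbamoyl member, -52.9 kcal/mol.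

Now compare the two barriers once again, and judge for yourself how far the effect hangs on the level. The barrier in electronic energy above the separated molecules at B3LYP-D3(BJ)/def2-SVP in the gas phase for the phenyl member, 10.0 kcal/mol, is lower than that for the dimethylcarbamoyl member, 14.0 kcal/mol.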